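Here is the step, `[CH:1]#[N+:9][NH-:8].C1CC[C:4](=[O:6])C1>>C1CC[C:4]2(C1)[NH:8][N:9]=[CH:1][O:6]2`: what do you have to do to C1-O6, N8-C4, C4-O6 and C1-N9? The step drawn here, read from left to right, is a 1,3-dipolar cycloaddition of a nitrile imine to a carbonyl group. What are you starting from? In `[CH:1]#[N+:9][NH-:8]`, C1 carries one hydrogen and a triple bond to N9, which has a formal plus charge; N8, bonded to N9, carries one hydrogen and a formal minus charge. The partner `[O:6]=[C:4]1CCCC1` is cyclopentanone, with C4 in a five-membered carbon ring and doubly bonded to O6. Which atoms join? C1-O6 forms and N8-C4 forms. C4-O6 drops to a single bond, and C1-N9 drops to a double bond. What is new in `[CH:1]1=[N:9][NH:8][C:4]2(CCCC2)[O:6]1`? You get a second five-membered ring, C1, N9, N8, C4 and O6, spiro at C4: that carbon now bears O6 and N8 beside its two carbon neighbours, and the formal charges are gone. Counted from the separated molecules: electronic energies, gas phase, geometries from B3LYP-D3(BJ)/def2-SVP throughout. -5.7 kcal/mol: by so much this step's barrier moves from B3LYP/def2-SVP, 13.7 kcal/mol, to B3LYP-D3(BJ)/def2-SVP, 8.0 kcal/mol. Its class, 46 steps computed alike, has a median of -6.5 kcal/mol for that change, with eight of ten from -8.0 kcal/mol to -4.6 kcal/mol: this step lies inside that span. For a next step computed alike expect the barrier at B3LYP-D3(BJ)/def2-SVP within 1.9 kcal/mol of its barrier at B3LYP/def2-SVP plus the class's median: of the steps counted, eight of ten or more bear that out. Taken as it is, this step's barrier at B3LYP/def2-SVP misses the one at B3LYP-D3(BJ)/def2-SVP by 5.7 kcal/mol; once the median is added the distance is 0.8 kcal/mol (the sum: 7.2 kcal/mol): within the allowance. The 46 steps counted include this step.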